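`FC(F)[CH2:5][OH:6].Fc1ccccc1[N:9]=[CH2:8]`

Notes for later, on one alcohol and one imine. Two bonds have to be made, H5-C8 and H6-N9, and two have to be broken, H5-C5 and O6-H6. Written out, the reaction is `FC(F)[CH2:5][OH:6].Fc1ccccc1[N:9]=[CH2:8]>>FC(F)[CH:5]=[O:6].Fc1ccccc1[NH:9][CH3:8]`. As drawn, from left to right, this step is an uncatalysed transfer of two hydrogens from an alcohol to an imine.

Reading the left side of it: C5 carries O6, the hydrogen H5, a second hydrogen and a difluoromethyl group, and O6 carries H6. The partner has a terminal methylene carbon, C8, double-bonded to N9, and N9 sits on a benzene ring with a fluorine on the neighbouring ring carbon. Now the right side: H6 ends up on N9 and H5 ends up on C8, so C8 is a methyl group and N9 is the nitrogen of a secondary amine. C5-O6 rises to a double bond and C8-N9 drops to a single bond. The left partner leaves as an aldehyde. H6 travels from oxygen to nitrogen, H5 from carbon to carbon. Neither the ring nor the difluoromethyl group has a bond that changes in the drawing.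

Three things to settle along the way: where the transition state lies, what the four bonds look like there, and how high it stands.

Conventions for later: here the level is B3LYP-D3(BJ)/def2-SVP in the gas phase, energies are told in electronic energy and a barrier is measured from the complex of the two partners, save where something else is named. The charges are IAO charges and the bond orders are of Wiberg's kind, in the IAO basis.

Watch O6-H6 and H5-C5, the two bonds that have to go, and the gaps from H6 to N9 and from H5 to C8: the point at 6% of the stretch of the path in which the bonds change has an electronic energy at B3LYP-D3(BJ)/def2-SVP in the gas phase of 14.2 kcal/mol above the complex of the two partners, with 1.86 Å for H5-C8 (bond order 0.06), 1.57 Å for H6-N9 (0.18), 1.11 Å for H5-C5 (0.87), 1.00 Å for O6-H6 (0.70).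

Where does the transition state lie? The transition state is reached at 43% of the stretch of the path in which the bonds change. What do the four bonds look like at that point? The point at 43% of the stretch of the path in which the bonds change has an electronic energy at B3LYP-D3(BJ)/def2-SVP in the gas phase of 29.3 kcal/mol above the complex of the two partners, with 1.54 Å for H5-C8 (bond order 0.32), 1.12 Å for H6-N9 (0.63), 1.26 Å for H5-C5 (0.60), 1.41 Å for O6-H6 (0.25).

How high is the barrier? The climb to it comes out as a barrier that comes to 29.3 kcal/mol above the complex of the two partners, in electronic energy at B3LYP-D3(BJ)/def2-SVP in the gas phase. Beside that stands a barrier that comes to 35.3 kcal/mol above the complex of the two partners, in electronic energy at ωB97M-V/def2-TZVP//B3LYP-D3(BJ)/def2-SVP in the gas phase.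

Is this transition state early, central or late? Early or late is judged here by the bond orders: on average the four forming and breaking bonds have come 51% of their way at the transition state (early under 40%, late over 60%), which makes it central; the place on the way, in per cent of the stretch, is a second measure. The path has a single stage.

Then the same four bonds again, H5-C8 and H6-N9 on the forming side, H5-C5 and O6-H6 on the breaking side: the point at 99% of the stretch of the path in which the bonds change has an electronic energy at B3LYP-D3(BJ)/def2-SVP in the gas phase of 9.8 kcal/mol above the complex of the two partners, with 1.12 Å for H5-C8 (bond order 0.88), 1.01 Å for H6-N9 (0.86), 1.95 Å for H5-C5 (0.06), 1.86 Å for O6-H6 (0.04).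

From the point at 99% of that stretch the energy has 6.2 kcal/mol yet to fall to the minimum at the product end of the path. The step carries a reaction energy that comes to 3.6 kcal/mol between the minima at the two ends of the path, in electronic energy at B3LYP-D3(BJ)/def2-SVP in the gas phase.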